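`COC(=O)[C@H]1[C@H](C(F)(F)F)[C@H:3]2[CH:6]=[N:2][C@@H:8]1[N:4]=[N:7]2`

How high is the barrier when this bicycle gives off dinitrogen, and where does the transition state lie?

Two bonds have to break, C3-N7 and N4-C8, as you can read from the step as drawn: `COC(=O)[C@H]1[C@H](C(F)(F)F)[C@H:3]2[CH:6]=[N:2][C@@H:8]1[N:4]=[N:7]2>>COC(=O)[C@H]1[C@H](C(F)(F)F)[CH:3]=[CH:6][N:2]=[CH:8]1.[N:7]#[N:4]`. As drawn, from left to right, this step is a retro-Diels-Alder loss of dinitrogen from the bicyclic adduct of an azine and an alkene.

Let us take the reactant apart by eye. C3 and C8 are the two bridgehead carbons, and three bridges of two atoms each join them. One bridge is N7 and N4, joined by a double bond, with N7 bonded to C3 and N4 bonded to C8. A second bridge is C6 and N2, also joined by a double bond, with C6 bonded to C3 and N2 bonded to C8. The third bridge is a pair of saturated ring carbons. The one bonded to C3 bears the trifluoromethyl group, and the one bonded to C8 bears the methyl ester group. Any two bridges make a six-membered ring. Each of C3, C6 and C8 bears one hydrogen, and N2 bears none.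

Once C3-N7 and N4-C8 are gone, the bridge of N7 and N4 leaves as dinitrogen, and the other two bridges remain as one six-membered ring that holds N2. The two ring carbons with their substituents stay as they are. In that ring, N2-C6 drops to a single bond, while C3-C6 and C8-N2 each rise to a double bond. N7-N4 is a double bond in the reactant and a triple bond in dinitrogen.

The drawings hold no energies, so we turn to the calculation. Bond orders are Wiberg bond orders in the IAO basis. For the path, read every energy as electronic energy at B3LYP-D3(BJ)/def2-SVP in the gas phase unless the sentence names something else, and every barrier as measured from the minimum at the reactant end of the path. The path runs in one stage.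

Keep your eye on C3-N7 and N4-C8: once 26% of the stretch of the path in which the bonds change lies behind, the electronic energy at B3LYP-D3(BJ)/def2-SVP in the gas phase has come to 7.7 kcal/mol above the minimum at the reactant end of the path; C3-N7 measures 1.86 Å (bond order 0.57), N4-C8 measures 1.77 Å (0.62).

How high is the barrier? The step has a barrier above the minimum at the reactant end of the path, in electronic energy at B3LYP-D3(BJ)/def2-SVP in the gas phase that comes to 7.7 kcal/mol. Beside it stands a barrier above the minimum at the reactant end of the path, in electronic energy at ωB97M-V/def2-TZVP//B3LYP-D3(BJ)/def2-SVP in the gas phase that comes to 11.4 kcal/mol.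

Where does the transition state lie? The transition state is reached at 27% of the stretch of the path in which the bonds change. Judged by how far the bond changes have come at the transition state, 39% on average (under 40% early, over 60% late), the transition state is early; the per cent of the stretch says where it lies on the way, which is another measure.

Now look at C3-N7 and N4-C8 again: once 52% of the stretch of the path in which the bonds change lies behind, the electronic energy at B3LYP-D3(BJ)/def2-SVP in the gas phase has come to 0.6 kcal/mol below the minimum at the reactant end of the path; C3-N7 measures 2.13 Å (bond order 0.24), N4-C8 measures 2.03 Å (0.27).

From the point at 52% of that stretch the energy has 33.6 kcal/mol yet to fall to the minimum at the product end of the path. For the step as a whole, the calculation arrives at a reaction energy of -34.2 kcal/mol between the minima at the two ends of the path, in electronic energy at B3LYP-D3(BJ)/def2-SVP in the gas phase.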